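Let us read the board from the left: `COC(=O)[N:2]=[N+:1]=[N-:9].C[C:6](C)=[CH:3]C1CC1>>COC(=O)[N:2]1[N:1]=[N:9][C@H:3](C2CC2)[C:6]1(C)C`. On the azide, N2 carries the ester carbonyl, N1 stands in the middle of the three nitrogens and N9 is the open end. On the alkene, C6 carries two methyl groups, while C3 carries one hydrogen and a cyclopropyl ring. Two bonds form, N2-C6 and N9-C3, and a five-membered ring closes. In the drawing, C6-C3 drops to a single bond, and so does N2-N1.

The step drawn here, read from left to right, is a 1,3-dipolar cycloaddition of an azide to an alkene.

What might we look for before any calculation? The forecaster reasoned that the ester group on N2 should draw electron density from the azide and that the alkene should act as the donor. It argued that this pull and the alkyl groups on the alkene should bring the barrier down a little. It judged that the two methyl groups on C6 and the cyclopropyl ring on C3 should push the barrier back up. The forecaster reasoned that trading two pi bonds for two sigma bonds should make the step run downhill. It expected the groups around the new ring to trim that gain.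

Before any number goes on the board, note that energies are given in electronic energy at ωB97M-V/def2-TZVP//B3LYP-D3(BJ)/def2-SVP in the gas phase and a barrier is counted from the separated molecules, unless something else is named. The saddle point comes out with a barrier that comes to 20.2 kcal/mol in electronic energy above the separated molecules at ωB97M-V/def2-TZVP//B3LYP-D3(BJ)/def2-SVP in the gas phase. As to that climb, the blind forecast of 19.0 kcal/mol for the barrier in electronic energy above the separated molecules at ωB97M-V/def2-TZVP//B3LYP-D3(BJ)/def2-SVP in the gas phase lies 1.2 kcal/mol under the calculated value and counts as a hit.

Now we ask where the count starts. The two partners also form a complex, a minimum at the reactant end of the path. Counting from that minimum, the calculation gives a barrier that comes to 25.7 kcal/mol in electronic energy above the complex of the two partners at ωB97M-V/def2-TZVP//B3LYP-D3(BJ)/def2-SVP in the gas phase. We put the same question to the level that supplied the geometries. Counted from the complex of the two partners the barrier in electronic energy at B3LYP-D3(BJ)/def2-SVP in the gas phase is 8.7 kcal/mol higher than counted from the separated molecules. The depth of the complex is no sharp number here: in a double-zeta basis close partners borrow each other's basis functions, and that lowers both the complex and the transition state by a few kcal/mol against the separated molecules.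

Next we hold the geometries still and change only the level. With the saddle point and the minima on both sides kept as optimised at B3LYP-D3(BJ)/def2-SVP, the barrier in electronic energy above the separated molecules in the gas phase comes to 12.7 kcal/mol at B3LYP-D3(BJ)/def2-SVP, 11.4 kcal/mol at B3LYP-D3(BJ)/6-31G(d), 23.3 kcal/mol at M06-2X/def2-TZVP and 20.2 kcal/mol at ωB97M-V/def2-TZVP. Two shifts complete this part of the board. With B3LYP-D3(BJ)/def2-SVP as the reference, B3LYP-D3(BJ)/6-31G(d)//B3LYP-D3(BJ)/def2-SVP gives a barrier, counted from the separated molecules, that is 1.3 kcal/mol lower, in electronic energy in the gas phase. With B3LYP-D3(BJ)/def2-SVP as the reference, M06-2X/def2-TZVP//B3LYP-D3(BJ)/def2-SVP gives a barrier, counted from the separated molecules, that is 10.6 kcal/mol higher, in electronic energy in the gas phase.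

Where does the step lead once the ring has closed? The path ends with a reaction energy that comes to -27.5 kcal/mol in electronic energy between the minima at the two ends of the path at ωB97M-V/def2-TZVP//B3LYP-D3(BJ)/def2-SVP in the gas phase. The same minima also give a reaction energy that comes to -21.3 kcal/mol in electronic energy between the minima at the two ends of the path at B3LYP-D3(BJ)/def2-SVP in the gas phase. The separate molecules give a reaction energy that comes to -33.1 kcal/mol in electronic energy between the separate, relaxed molecules of the two sides at ωB97M-V/def2-TZVP//B3LYP-D3(BJ)/def2-SVP in the gas phase. The blind forecast of -24.0 kcal/mol for the reaction energy in electronic energy between the separate, relaxed molecules of the two sides at ωB97M-V/def2-TZVP//B3LYP-D3(BJ)/def2-SVP in the gas phase lies 9.1 kcal/mol over the calculated value.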